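Student: What happens between these two molecules, and how high is the barrier?

Tutor: Let us begin with the drawing and take it slowly. Here is the step, with the atoms that matter labelled: `C[C:8]1=[N+:6]([O-:4])CCC1.C/[CH:1]=[CH:7]\OC(F)(F)F>>C[C@@:8]12CCC[N:6]1[O:4][C@@H:7](OC(F)(F)F)[C@H:1]2C`. On the left stands a ring of five atoms: N6, C8 and three methylene carbons. C8 carries a methyl group and is joined by a double bond to N6. N6 bears a formal positive charge and also carries O4, which bears a formal negative charge and stands outside the ring. The second molecule is an open chain. C1 and C7 share its double bond. C1 carries a methyl group and one hydrogen, while C7 carries one hydrogen and an oxygen that bears a trifluoromethyl group.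

As drawn, from left to right, this step is a 1,3-dipolar cycloaddition of a nitrone to an alkene.

Now read across to the right-hand side. C8 is joined to C1 there, and O4 is joined to C7, so C8-C1 and O4-C7 are the two new bonds. C8-N6 drops to a single bond, and C1-C7 drops to a single bond. The atoms C8, N6, O4, C7 and C1 close a new ring of five, fused to the old ring at C8-N6. The formal charges on N6 and O4 are gone from the drawing. The path taken here is the exo one, with the methyl group on C1 as the reference.

Several things stay open, and we take them one at a time. Some ground rules come in here: here the level is B3LYP-D3(BJ)/def2-SVP in the gas phase, energies are told in electronic energy and a barrier is measured from the complex of the two partners, save where something else is named. The bond orders are of Wiberg's kind, in the IAO basis and the charges are IAO charges. The path has a single stage.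

Where on that path does the transition state lie? The transition state comes at 45% of the stretch of the path in which the bonds change.

How far have the two forming bonds come at the transition state? The two forming bonds have made 39% of their change in bond order at the transition state, on average: by that measure (under 40% early, over 60% late) it is early; where it lies on the way, in per cent of the stretch, is another measure.

And how high is the barrier? The climb comes out as a barrier that comes to 19.6 kcal/mol above the complex of the two partners, in electronic energy at B3LYP-D3(BJ)/def2-SVP in the gas phase. Beside it stands a barrier that comes to 22.1 kcal/mol above the complex of the two partners, in electronic energy at ωB97M-V/def2-TZVP//B3LYP-D3(BJ)/def2-SVP in the gas phase.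

Now look at C8-C1 and O4-C7: the point at 51% of the stretch of the path in which the bonds change has an electronic energy at B3LYP-D3(BJ)/def2-SVP in the gas phase of 19.1 kcal/mol above the complex of the two partners, with 2.09 Å for C8-C1 (bond order 0.50), 1.99 Å for O4-C7 (0.45).

Stay with the same atoms, C8 and C1, O4 and C7: the point at 98% of that stretch has an energy of -13.0 kcal/mol, with 1.60 Å for C8-C1 (bond order 0.93), 1.48 Å for O4-C7 (0.93).

At 98% of that stretch the path is not yet at its end: the energy there lies 6.4 kcal/mol above the minimum at the product end of the path. The calculation gives a -19.4 kcal/mol reaction energy between the minima at the two ends of the path, in electronic energy at B3LYP-D3(BJ)/def2-SVP in the gas phase.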